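How far along its path does the saddle point of this step lie, and where does that stand among steps of its kind? Let us begin at the reactant end of the path, where no bond has started to change and everything is still as drawn: `CC[C@:9]1(c2ccc(F)cc2)[CH2:6][C:1](=O)[O:2]1>>CC[C:9](c1ccc(F)cc1)=[CH2:6].O=[C:1]=[O:2]`. At this end there is one molecule, `CC[C@:9]1(c2ccc(F)cc2)[CH2:6][C:1](=O)[O:2]1`. Its ring has four atoms, which run C9, C6, C1, O2 and back to C9. C1 is a carbonyl carbon: it carries a doubly bonded oxygen outside the ring and is joined to the ring oxygen O2, and this stretch of the ring is the ester linkage of the lactone. C6 is a methylene group, with two hydrogens and its two ring neighbours, C9 and C1. C9 is a quaternary carbon and a stereocentre, drawn with one defined configuration. Besides C6 and O2 it bears an ethyl group and a phenyl ring with fluorine in the para position. C1 bears nothing beyond its two oxygens and C6.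

The step drawn here, read from left to right, is a loss of carbon dioxide from a beta-lactone ([2+2] cycloreversion to an alkene).

Now read the two sides of the arrow against each other. Two bonds of the ring break, C6-C1 and C9-O2, and these are the two that lie opposite each other in the ring. The one molecule falls apart into two fragments. One fragment holds C9 and C6. The other holds C1 and O2, along with the carbonyl oxygen. No bond is drawn between atoms that were apart in the reactant. The remaining two ring bonds stay in place and change their order. C6-C9 rises to a double bond in `[CH2:6]=[C:9](CC)c1ccc(F)cc1`, an alkene with a methylene end at C6, while C9 keeps its ethyl group and its fluorinated phenyl ring. O2-C1 rises to a double bond in `O=[C:1]=[O:2]`, carbon dioxide, whose carbon is C1. C9 is a stereocentre in the reactant and is an alkene carbon in the product. A path was followed from the saddle point down to both ends, and the question now is how far C6-C1 and C9-O2 have each come at that saddle point.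

A bond's progress is the share made of its change in Wiberg bond order from end to end of the path; the energies, electronic, in the gas phase, at B3LYP-D3(BJ)/def2-SVP, count from the minimum at the reactant end of the path. 27.4 kcal/mol up to the saddle point, -16.7 kcal/mol from end to end of the path. At the saddle point C6-C1 measures 1.69 Å (bond order 0.67) and C9-O2 measures 2.29 Å (bond order 0.13). The 142 steps of its class, computed alike, have a median of 59% for how far the two breaking bonds have come at the saddle point, and eight of ten lie between 57% and 60%; here it is 57% on the mean: this step lies at the lower edge of that span, within a point of its end. Halved at the median of their reaction energies, -14.7 kcal/mol, these steps show a median of 59% at the saddle points of the more downhill half and of 59% in the other half: within a point of each other: in this class the two halves do not part; this step is of the more downhill half. Beside two other classes computed alike, from the most downhill on, each with its median reaction energy and the median of how far the bonds have come at its saddle points: 1,461 steps of the kind a 1,3-dipolar cycloaddition of a nitrile oxide to an alkene: -34.6 kcal/mol, 26%; this step's own class, 142 steps: -14.7 kcal/mol, 59%; 34 steps of the kind a Nazarov cyclisation: -2.8 kcal/mol, 45%. Of every 100 steps of this step's class 0 have the bond in C6-C1's place further along at the saddle point, 98 the one in C9-O2's place, and in 2 the two are level or no call can be made; in this step C9-O2 is the further along. On a next step of this step's class allow for 2 points to either side of the class's median: eight of ten or more of its steps lie within that. This step's barrier is better taken from ωB97M-V/def2-TZVP, which on the same geometries gives 34.5 kcal/mol. At ωB97M-V/def2-TZVP the median reaction energy for the 1,3-dipolar cycloaddition of a nitrile oxide to an alkene would be about -45 kcal/mol in place of -34.6 kcal/mol.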